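Which bonds does the step `CC(=O)OC[C:1]1=[CH:8][CH:5]=[CH:4][CH2:7][S:6](=O)(=O)[CH2:3]1>>CC(=O)OC[C:1](/[CH:8]=[CH:5]\[CH:4]=[CH2:7])=[CH2:3].O=[S:6]=O` make and break, and which molecules stand on each side of it?

The step drawn here, read from left to right, is a cheletropic loss of sulfur dioxide from a 2,7-dihydrothiepine 1,1-dioxide to a hexa-1,3,5-triene whose middle double bond is cis along the chain.

Two bonds break, C7-S6 and C3-S6, and both end at S6. C7-C4 rises to a double bond, C5-C8 rises to a double bond, and C1-C3 rises to a double bond, while C4-C5 drops to a single bond and C8-C1 drops to a single bond.

The left side holds one molecule, a seven-membered ring of six carbons and one sulfur. S6 carries two doubly bonded oxygens and stands in the ring between the methylene carbons C3 and C7. C8, C5 and C4 carry one hydrogen each. C1 carries an acetoxymethyl group, an acetate ester joined through its oxygen to a methylene carbon.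

The right side holds two molecules. The first is the open-chain triene `[CH2:7]=[CH:4]/[CH:5]=[CH:8]\[C:1](=[CH2:3])COC(C)=O`, whose six-carbon chain runs C7, C4, C5, C8, C1, C3, with C7 and C3 as its two methylene ends. The second is sulfur dioxide, `O=[S:6]=O`, made up of S6 and its two oxygens.

The comparison is of electronic energies in the gas phase; a reaction energy is the difference between the separate, relaxed molecules of the two sides; one set of geometries, optimised at B3LYP-D3(BJ)/def2-SVP, serves both levels.

The reaction energy of this step is 8.0 kcal/mol at B3LYP/def2-SVP, 19.4 kcal/mol at B3LYP-D3(BJ)/def2-SVP; the shift is +11.4 kcal/mol.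

Within the class, over 137 counted steps, the median shift is +8.9 kcal/mol and eight of ten fall between +8.4 kcal/mol and +9.9 kcal/mol; this step is among those counted and lies over that span.

Given a further step of the class, the estimate of the reaction energy at B3LYP-D3(BJ)/def2-SVP is the value at B3LYP/def2-SVP plus 8.9 kcal/mol, give or take 1.0 kcal/mol, that span's farthest reach from its median; it is the shift's spread that the margin measures: how near either level comes to the true value is another matter.

Worked on this step, 8.0 kcal/mol plus 8.9 kcal/mol makes 16.9 kcal/mol, against 19.4 kcal/mol at B3LYP-D3(BJ)/def2-SVP; the two values lie 2.5 kcal/mol apart, outside the margin.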